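The groups on the reacting atoms can be read off the drawing of the step: `O=c1o[cH:1][cH:5][cH:2][cH:8]1.C[C:9](Br)=[CH2:6]>>C[C@@:9]1(Br)[C@H:1]2OC(=O)[C@H:8]([CH:2]=[CH:5]2)[CH2:6]1`. As drawn, from left to right, this step is a Diels-Alder reaction of a 2-pyrone with an alkene. The pyrone is a six-membered ring in which C1, bearing one hydrogen, is bonded to the ring oxygen, and C8, also bearing one hydrogen, stands next to the carbonyl carbon. Its drawn double bonds lie between C1 and C5 and between C2 and C8. The alkene is a smaller molecule with two distinct ends: C9 carries the bromine and a methyl group, and C6 is a methylene end with two hydrogens. The product side holds one molecule, a bicyclic lactone. Two bonds are new in it. C8-C6 joins the methylene end to the ring carbon beside the carbonyl group, and C1-C9 joins the bromine-bearing carbon to the ring carbon bonded to oxygen. No connection between two atoms is gone; what is lost are double bonds. C6-C9 drops to a single bond, as do C5-C1 and C8-C2, and C2-C5 rises to a double bond. C1 and C8 are now bridgeheads, linked by three bridges of two atoms each: the ring oxygen with the carbonyl carbon, C5 with C2, and C9 with C6. The product is drawn with a defined configuration at C1, C8 and C9. The class is one in which two molecules become one; energies, geometries and harmonic frequencies alike come from B3LYP-D3(BJ)/def2-SVP, gas phase; the two reaction energies told here are taken between the separate, relaxed molecules of the two sides, as the product side's energy less the reactant side's. For this step the calculation gives a reaction energy of -25.6 kcal/mol in electronic energy and of -21.1 kcal/mol with zero-point energy: its correction is +4.5 kcal/mol. Zero-point energy is what vibrations hold even at absolute zero; where two molecules join, part of their translation and rotation turns into new vibrations, which add to the product side's zero-point energy. Over all 22,029 computed steps in which two molecules become one, whatever their class, none larger than 28 non-hydrogen atoms, the corrections centre on a median of +4.5 kcal/mol, with four in five between +3.4 kcal/mol and +5.6 kcal/mol; a step of an unknown class can go by this: add 4.5 kcal/mol to its electronic reaction energy, give or take 1.1 kcal/mol. That margin comes from the classes counted, most of them cycloadditions, and holds less often outside them. In this one class 317 steps are counted: median correction +4.5 kcal/mol, four fifths of them between +4.1 kcal/mol and +4.9 kcal/mol; the step told here stands inside that range. On a further step of the class the estimate of the reaction energy with zero-point energy is its electronic reaction energy plus 4.5 kcal/mol, give or take 0.4 kcal/mol, as far as that range reaches from the median; what the margin covers is the correction's spread, not the error of a reaction energy. On this step the rule by the count of molecules gives -21.1 kcal/mol, which is the computed value to the tenth. The class's rule on this step: -25.6 kcal/mol plus 4.5 kcal/mol gives -21.1 kcal/mol, which is the computed value to the tenth; the two estimates are equally close.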